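Let us put the two structures side by side, `N[C:1]1=[C:5]([C-:2]=[NH2+:9])[CH:4]1N` on the left and `N/[C:1]([C:5]#[C:2][NH2:9])=[CH:4]\N` on the right, and begin where the forecaster began. On seeing them the forecaster thought of a small ring opening into a chain. The forecaster reasoned that the separated formal charges of the starting structure would be quenched in a neutral, open product. It reasoned that the relief of the ring would add to that, so the step should run steeply toward the product.

What we can read off the drawing ourselves is this. The reactant is a three-membered carbon ring of C1, C4 and C5, with an amino group on C1 and another on C4. C5 carries the side arm, a formally negative C2 joined to a formally positive N9. In the product the ring is gone. C4-C5 breaks. C1-C5 drops to a single bond and C1-C4 rises to a double bond. In the arm, C5-C2 ends as a triple bond and N9 ends as a plain amino nitrogen on C2.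

Now to the guesses. The forecaster argued that the amino group on C1 would push electron density toward the ring double bond that has to shift. In the forecaster's view the amino group on C4 would support the double-bond character growing there. The forecaster pictured the charged arm on C5 as a sink that should pull electrons away from C4. From this push and pull it expected C4-C5 to be weakened already in the starting structure, and the barrier was expected to be small. The forecaster reasoned that so steep a step with a bond already polarised should have an early transition state. It expected C4-C5 to be stretched only in part there, with the new pi bonds only partly made.

We turn to the geometry. The optimised structures show C4-C5 at 1.52 Å at the reactant end of the path and C4-C5 at 1.72 Å at the transition state. For this distance, the forecast of 1.95 Å for C4-C5 was 0.23 Å too long.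

Next we ask how far the bonds have come, and a convention is needed: by bond order is meant the Wiberg bond order in the IAO basis, by charge the IAO charge, at B3LYP-D3(BJ)/def2-SVP. The breaking bond appears as C4-C5 with a bond order of 0.62 at the transition state, and C4-C5 has covered 32% of the way to its product bond order. Around it we find C1-C5 with a bond order of 1.47 and C1-C4 with a bond order of 1.09. In the arm the calculation has C5-C2 with a bond order of 1.53 and N9-C2 with a bond order of 1.46. The path runs in one stage. On the position of the saddle point along the path, the blind forecast that the transition state would be early holds: the saddle point is early.

That leaves the energies, and here too a convention comes in: barriers are counted from the minimum at the reactant end of the path; unless something else is named they are given in electronic energy, in the gas phase, at M06-2X/def2-TZVP//B3LYP-D3(BJ)/def2-SVP. Between the two ends we get a reaction energy in electronic energy between the minima at the two ends of the path at M06-2X/def2-TZVP//B3LYP-D3(BJ)/def2-SVP in the gas phase that comes to -43.6 kcal/mol. The climb itself comes out as a barrier of 4.1 kcal/mol in electronic energy above the minimum at the reactant end of the path at M06-2X/def2-TZVP//B3LYP-D3(BJ)/def2-SVP in the gas phase. The blind forecast of 12.0 kcal/mol for the barrier in electronic energy above the minimum at the reactant end of the path at M06-2X/def2-TZVP//B3LYP-D3(BJ)/def2-SVP in the gas phase was 7.9 kcal/mol too high.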